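`O=[C:6]1[O:1][CH2:8][CH:5]=[CH:4][C@H:3]1C(F)F>>O=[C:6]=[O:1].FC(F)/[CH:3]=[CH:4]\[CH:5]=[CH2:8]`

`C[Si](C)(C)C[C@@H:3]1[CH:4]=[CH:5][CH2:8][O:1][C:6]1=O>>C[Si](C)(C)C/[CH:3]=[CH:4]\[CH:5]=[CH2:8].O=[C:6]=[O:1]`

Read from left to right, both reactions drawn here are of one class: each is a retro-hetero-Diels-Alder loss of carbon dioxide from a 3,6-dihydro-2-pyranone to a diene.

Same in both: a six-membered cyclic ester with one double bond in the ring. Walking round the ring by label: carbonyl carbon C6, ring oxygen O1, methylene C8, alkene carbons C5 and C4, then C3, which closes the ring to C6. In both reactions C3-C6 and C8-O1 break, and no bond forms between atoms that were unbonded. As drawn, C3-C4 rises to a double bond, C5-C8 rises to a double bond, O1-C6 rises to a double bond, and C4-C5 drops to a single bond. The one change between the reactions is the group on C3, and C3 is itself a reacting atom, an end of the breaking C3-C6 bond. In the difluoromethyl member, C3 carries a carbon with two fluorines and one hydrogen. In the (trimethylsilyl)methyl member, C3 carries a methylene carbon joined to silicon, and the silicon holds three methyl groups. Products: carbon dioxide, built from C6, O1 and the carbonyl oxygen, and an open-chain diene running C8, C5, C4, C3, with the group still on C3.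

Every barrier below is an electronic energy in the gas phase; both members' barriers are counted from the reactant at its lowest located minimum; two barriers that lie 1.0 kcal/mol or less apart count as too close to call; each structure is the one optimised at B3LYP-D3(BJ)/def2-SVP, whatever the level of its energy.

The difluoromethyl member comes to a barrier of 47.8 kcal/mol at B3LYP-D3(BJ)/def2-SVP, the (trimethylsilyl)methyl member to one of 44.3 kcal/mol: the (trimethylsilyl)methyl member has the lower one, by 3.5 kcal/mol.

At B3LYP-D3(BJ)/def2-TZVP the barrier is 45.1 kcal/mol for the difluoromethyl member and 40.3 kcal/mol for the (trimethylsilyl)methyl member, a gap of 4.8 kcal/mol with the (trimethylsilyl)methyl member as the lower.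

With the change of level the difluoromethyl member's barrier moves by -2.7 kcal/mol and the (trimethylsilyl)methyl member's by -4.0 kcal/mol; taken as the (trimethylsilyl)methyl member's barrier less the difluoromethyl member's, the gap is -3.5 kcal/mol at B3LYP-D3(BJ)/def2-SVP and -4.8 kcal/mol at B3LYP-D3(BJ)/def2-TZVP, a move of 1.3 kcal/mol.

Taking the counted pairs of the class together, 387 pairs of 306 reactions, the same change of level moves a barrier by 3.0 kcal/mol in the median and a pair's gap by 0.4 kcal/mol, sizes without sign; eight of ten gaps move by 0.8 kcal/mol or less; counted over the 267 pairs whose gap is called at B3LYP-D3(BJ)/def2-SVP: the same order at B3LYP-D3(BJ)/def2-TZVP in 244, the other order in none, too close to call in 23; this pair is one of those counted.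

Where a further pair of the class comes in, the estimate of the gap at B3LYP-D3(BJ)/def2-TZVP is the gap at B3LYP-D3(BJ)/def2-SVP, to within 0.8 kcal/mol in eight cases of ten; against a gap's 0.4 kcal/mol, a barrier's own median move is 3.0 kcal/mol: twice as much or more; what is counted is how the change of level carries through a pair, not the error of either level.

Here the gap moves by 1.3 kcal/mol and so lies beyond the 0.8 kcal/mol that eight of ten keep; the order of the two holds, with the (trimethylsilyl)methyl member the lower at B3LYP-D3(BJ)/def2-SVP as at B3LYP-D3(BJ)/def2-TZVP.

How often such an estimate holds was counted on some computed cases of the class; for further cases it may hold less often.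

Outside that comparison, on the same geometries, the more reliable ωB97M-V/def2-TZVP gives barriers of 53.3 kcal/mol for the difluoromethyl member and 49.6 kcal/mol for the (trimethylsilyl)methyl member.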